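`CC(C)/[CH:1]=[S+:4]/[O-:5].C[C:6](C)=[CH:3]C=O>>CC(C)[C@@H:1]1[S:4][O:5][C:6](C)(C)[C@@H:3]1C=O`

`CC(C)/[CH:1]=[S+:4]/[O-:5].C[C:6](C)=[CH:3]C(F)F>>CC(C)[C@H:1]1[S:4][O:5][C:6](C)(C)[C@H:3]1C(F)F`

The pair shown is made of two reactions of a single class: from left to right as drawn, a 1,3-dipolar cycloaddition of a sulfine (a thiocarbonyl oxide) to an alkene each time.

The single change between the two structures is the group on C3: a formyl group in the formyl member, a difluoromethyl group in the difluoromethyl member. The left-hand side of each member holds two molecules. One is the sulfine: C1 bears an isopropyl group and a hydrogen and is double-bonded to S4, which carries a formal positive charge and bears O5, with its formal negative charge. The other is an alkene with a double bond between C3 and C6, in which C6 bears two methyl groups and C3 bears a hydrogen and the changed group. The right-hand side holds one molecule, an uncharged ring of five atoms running C1, S4, O5, C6, C3 and back to C1. That ring has two new bonds: C1-C3 forms between the two carbons that bear a hydrogen, and O5-C6 forms between the oxygen and the carbon with the two methyl groups. C1-S4 drops to a single bond, and C3-C6 drops to a single bond. The changed group sits on C3, an atom whose bonds change, on both sides: on an alkene carbon at the left, on a ring carbon bonded to C1 and C6 at the right.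

The structures of reactants and products were optimised once, in the gas phase, and both media use them; two reaction energies within 1.0 kcal/mol of each other are too close to call; otherwise the more negative one is named as the lower; a reaction energy is, for both members, the difference between the separate, relaxed molecules of the two sides, left-hand side subtracted from right-hand side; the reaction energies compared are electronic ones, from the single level B3LYP-D3(BJ)/def2-SVP.

For the reaction energy in the gas phase the calculation returns -40.2 kcal/mol for the formyl member and -44.5 kcal/mol for the difluoromethyl member; the two differ by 4.3 kcal/mol, with the difluoromethyl member the lower.

In a conductor-like polarizable continuum model of toluene the reaction energy of the formyl member is -38.3 kcal/mol and that of the difluoromethyl member -41.9 kcal/mol: a difference of 3.6 kcal/mol, and the difluoromethyl member lies lower.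

On paper, the difluoromethyl member's reaction forwards and the formyl member's backwards add up to an exchange, whose energy is the difluoromethyl member's reaction energy less the formyl member's.

On going from the gas phase to the conductor-like model of toluene the reaction energy of the formyl member shifts by +1.9 kcal/mol, the one of the difluoromethyl member by +2.6 kcal/mol; with its sign, the difference is -4.3 kcal/mol before and -3.6 kcal/mol after the change, 0.7 kcal/mol apart.

In this class, where 480 pairs of 376 reactions are counted, a reaction energy shifts by 1.8 kcal/mol in the median, a difference by 0.3 kcal/mol (sizes only); eight in ten differences change by 0.5 kcal/mol at most; a lower member is named in the gas phase in 374 pairs; in the conductor-like model of toluene that member stays lower in 364, gives way in none, and the call is too close in 10; this pair is part of that count.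

In the case of one more pair from this class, carry the difference in the gas phase over unchanged; eight times out of ten the difference in the conductor-like model of toluene lies within 0.5 kcal/mol of that; the lower member stays the lower in 364 of 374 pairs that can be ranked; the 0.3 kcal/mol of a difference compares with 1.8 kcal/mol for a reaction energy on its own: at least double; the 0.5 kcal/mol reflects how the differences scatter, not how accurate the continuum model is.

This pair: a change of 0.7 kcal/mol in the difference, outside the 0.5 kcal/mol that covers eight pairs in ten; the ranking is the same both times: the difluoromethyl member lies lower in the gas phase and in the conductor-like model of toluene.

How often such an estimate holds was counted on some computed cases of the class; for further cases it may hold less often.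

Oxidised sulfur needs a larger basis than def2-SVP. With the geometries unchanged, a better level, ωB97M-V/def2-TZVP, gives gas-phase reaction energies of -34.8 kcal/mol for the formyl member and -34.5 kcal/mol for the difluoromethyl member. By those values the two reaction energies are too close to rank. In toluene, by the same solvent shifts as above, they become -32.9 kcal/mol for the formyl member and -31.9 kcal/mol for the difluoromethyl member, so there the two reaction energies are too close to rank.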